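Which of its two alkene bridges does this bicycle lose when it comes apart?

Good question; let us begin with the drawing, `CC(C)O[C:1]1=[CH:3][C@H:9]2O[C@@H:4]1[CH:2]=[CH:5]2`. The two bridgehead carbons, C4 and C9, each carry one hydrogen, and a single oxygen links them directly. Two carbon bridges join them as well. One bridge is the double bond between C1 and C3: C1 is bonded to C4 and carries the isopropoxy group, while C3 is bonded to C9 and carries a hydrogen. The other bridge is the double bond between C2 and C5, with one hydrogen on each carbon: C2 is bonded to C4, and C5 is bonded to C9. The isopropoxy group is the one thing that tells the two bridges apart.

Now the fork. Either bridge can leave, and each way two carbon-carbon bonds break. On path 1, C9-C5 and C4-C2 break. The plain bridge goes off as acetylene, `C#C`, and the isopropoxy group stays on the ring, which ends as `CC(C)Oc1ccoc1`. Written out with its labels, that step is `CC(C)O[C:1]1=[CH:3][C@H:9]2O[C@@H:4]1[CH:2]=[CH:5]2>>CC(C)O[c:1]1[cH:3][cH:9]o[cH:4]1.[CH:5]#[CH:2]`. On path 2, C9-C3 and C4-C1 break. The substituted bridge goes off as the alkyne `C#COC(C)C`, carrying the isopropoxy group, and the bare ring `c1ccoc1` remains. With its labels, that step is `CC(C)O[C:1]1=[CH:3][C@H:9]2O[C@@H:4]1[CH:2]=[CH:5]2>>CC(C)O[C:1]#[CH:3].o1[cH:9][cH:5][cH:2][cH:4]1`. The ring that stays has five atoms, four carbons and the oxygen.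

What would one expect from these structures alone? The forecaster expected that the isopropoxy group would decide the fork. The forecaster reasoned that the oxygen lone pair could delocalise into the emerging ring on path 1, and that this should stabilise it strongly. The forecaster argued that the same group on a linear alkyne would be much less stabilised. It reasoned that this difference between the emerging fragments should be felt in the transition state. The forecaster expected that path 1 would have the clearly lower barrier, and it guessed a size for the gap between the two paths.

Now to the calculation. From here on, energies are given in electronic energy at ωB97M-V/def2-TZVP//B3LYP-D3(BJ)/def2-SVP in the gas phase, unless something else is named, and a barrier is counted from the reactant at its lowest located minimum. On the two barriers themselves, the blind forecast that path 1 would have the lower barrier holds: the barrier in electronic energy above the reactant at its lowest located minimum at ωB97M-V/def2-TZVP//B3LYP-D3(BJ)/def2-SVP in the gas phase on path 1, 44.0 kcal/mol, is lower than that on path 2, 48.6 kcal/mol. The blind forecast of 5.0 kcal/mol for the gap by which path 1 would lie below the other, both barriers taken in electronic energy above the reactant at its lowest located minimum at ωB97M-V/def2-TZVP//B3LYP-D3(BJ)/def2-SVP in the gas phase, came out 0.4 kcal/mol too large, which counts as a hit.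

What do the two transition states look like? Each path has two bonds to break, and the natural question is how far each one has travelled at the saddle point. As the yardstick, by bond order is meant the Wiberg bond order in the IAO basis, at B3LYP-D3(BJ)/def2-SVP. Take the acetylene side: C9-C5 has covered 62% of the way to its product bond order at the transition state of path 1, and C4-C2 has covered 60% of the way to its product bond order. C9-C5 and C4-C2 are about equally far along at the transition state of path 1. On the alkyne side carrying the isopropoxy group, C9-C3 has covered 64% of the way to its product bond order at the transition state of path 2, and C4-C1 has covered 59% of the way to its product bond order. Across the pair, the transition state is late in both paths, and the two paths are about the same in the mean share of their change in bond order that the two breaking bonds have made and the synchronicity, all at the transition state.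

Setting the two barriers side by side, path 1 is favoured over path 2, of the paths computed: the barrier in electronic energy above the reactant at its lowest located minimum at ωB97M-V/def2-TZVP//B3LYP-D3(BJ)/def2-SVP in the gas phase of path 1 lies 4.6 kcal/mol below that of path 2.

What about the far end of each path, where the two fragments have separated? The reaction energy in electronic energy between the separate, relaxed molecules of the two sides at ωB97M-V/def2-TZVP//B3LYP-D3(BJ)/def2-SVP in the gas phase on path 1, 20.4 kcal/mol, is lower than that on path 2, 22.0 kcal/mol. One more pair of barriers completes the comparison: the barrier in electronic energy above the reactant at its lowest located minimum at B3LYP-D3(BJ)/def2-SVP in the gas phase on path 1, 38.8 kcal/mol, is lower than that on path 2, 42.6 kcal/mol.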